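Four atoms make up the ring at the saddle point of this step, and you will find them in the reaction as drawn: `C[N:5]=[C:8]=O.C[NH:9][CH:2]=O>>C[N:5]([C:8](=O)[NH:9]C)[CH:2]=O`. Two carbon-nitrogen bonds form, a carbon-nitrogen bond breaks and a carbon-nitrogen double bond becomes a single bond: this step and the other members of its class, steps that start from two molecules, taken from a public data set and computed anew, share this pattern of bonds. In the steps of one class the same bonds change and the same ones share an atom; the members have at most 10 non-hydrogen atoms. Which four atoms are they? Take them in ring order: N5, C8, N9 and C2. Start with the reactant `C[N:5]=[C:8]=O`, methyl isocyanate: N5 carries a methyl group and a double bond to C8, and C8 carries a double bond to oxygen. The partner `C[NH:9][CH:2]=O` is N-methylformamide: N9 carries a methyl group, a hydrogen and C2, and C2 carries a hydrogen and a double bond to oxygen. What changes between them? The N9-C8 bond forms and the N5-C2 bond forms. The N9-C2 bond breaks, and N5-C8 drops to a single bond. Where does that leave you? In the product `C[NH:9][C:8](=O)[N:5](C)[CH:2]=O`, N5 bears its methyl group, C8 and C2, and C8 bears N5, N9 and its oxygen. And what does N9 bear now? Its methyl group, its hydrogen and C8. In this class two molecules meet at the saddle point; its barriers here are measured from the separated molecules, at B3LYP-D3(BJ)/def2-SVP, gas phase, on that level's own geometries and harmonic frequencies. Vibrations keep half a quantum each even at absolute zero: the zero-point energy; its change on the way to the saddle point goes into the barrier. A correction of +2.0 kcal/mol leads from this step's barrier of 25.1 kcal/mol in electronic energy to 27.1 kcal/mol with zero-point energy. Among 102 steps of this class the correction runs from +0.1 kcal/mol to +1.9 kcal/mol in four cases of five, with +1.2 kcal/mol as its median; the step told here lies over that range. With only the electronic barrier of a further step in hand: add 1.2 kcal/mol, keep 1.1 kcal/mol as margin; at least four of five counted steps lay inside. The rule's answer for this step is 26.3 kcal/mol, the calculated barrier 27.1 kcal/mol; they part by 0.8 kcal/mol: inside the margin; the margin is the greater distance from the median to an end of the range, so a step past the end nearer the median may still fall inside it.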